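`CC(C)(C)[N+:2](=[CH2:9])[O-:3].c1csc([C:6]#[CH:8])c1`

The methylene end C9 of the nitrone carries no substituent, N2 bears a tert-butyl group and O3 is the formally negative oxygen, while on the alkyne C6 bears the thienyl ring and C8 a hydrogen: `CC(C)(C)[N+:2](=[CH2:9])[O-:3].c1csc([C:6]#[CH:8])c1>>CC(C)(C)[N:2]1[CH2:9][C:6](c2cccs2)=[CH:8][O:3]1`. The step drawn here, read from left to right, is a 1,3-dipolar cycloaddition of a nitrone to an alkyne. The product `CC(C)(C)[N:2]1[CH2:9][C:6](c2cccs2)=[CH:8][O:3]1` contains a five-membered ring. The drawn bonds C9-C6 and O3-C8 form, and C9-N2 drops to a single bond.

The forecaster reasoned that the linear alkyne would have to bend at the transition state and would pay a penalty for it. The tert-butyl group on N2 was expected to add slightly to the barrier. The unsubstituted C9 should keep the nitrone reactive. The thienyl ring on C6 was expected to conjugate with the triple bond and favour interaction with the nitrone. The forecaster judged that these effects would set the height of the barrier. The forecaster reasoned that two new sigma bonds at the cost of one alkyne pi bond and one carbon-nitrogen pi bond would make the step strongly exothermic. The new double bond conjugated with the thienyl ring should add to this.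

What follows is electronic energy at ωB97M-V/def2-TZVP on geometries from B3LYP-D3(BJ)/def2-SVP in the gas phase, with each barrier counted from the separated molecules, wherever nothing else is named. The calculation places the saddle point at a barrier of 12.8 kcal/mol in electronic energy above the separated molecules at ωB97M-V/def2-TZVP//B3LYP-D3(BJ)/def2-SVP in the gas phase. Concerning this height, the blind forecast of 15.0 kcal/mol for the barrier in electronic energy above the separated molecules at ωB97M-V/def2-TZVP//B3LYP-D3(BJ)/def2-SVP in the gas phase was 2.2 kcal/mol too high.

Zero-point energy is the vibrational energy that a molecule keeps even at absolute zero. With this term included, the step shows a barrier of 14.1 kcal/mol in electronic energy with zero-point energy above the separated molecules at ωB97M-V/def2-TZVP//B3LYP-D3(BJ)/def2-SVP in the gas phase. The next kind of energy gives a barrier of 13.6 kcal/mol in enthalpy above the separated molecules at ωB97M-V/def2-TZVP//B3LYP-D3(BJ)/def2-SVP in the gas phase. Turning to free energy, the saddle point stands at a barrier of 26.4 kcal/mol in free energy (harmonic, 1 atm) above the separated molecules at ωB97M-V/def2-TZVP//B3LYP-D3(BJ)/def2-SVP in the gas phase. The treatment of the low modes then yields a barrier of 27.7 kcal/mol in free energy (low modes after Grimme, 1 atm) above the separated molecules at ωB97M-V/def2-TZVP//B3LYP-D3(BJ)/def2-SVP in the gas phase. A change of standard state brings a barrier of 24.5 kcal/mol in free energy (harmonic, 1 M) above the separated molecules at ωB97M-V/def2-TZVP//B3LYP-D3(BJ)/def2-SVP in the gas phase. The same change with the low modes treated after Grimme brings a barrier of 25.8 kcal/mol in free energy (low modes after Grimme, 1 M) above the separated molecules at ωB97M-V/def2-TZVP//B3LYP-D3(BJ)/def2-SVP in the gas phase.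

The count can also start from the complex of the two partners, the minimum at the reactant end of the path. Counted from the complex of the two partners the barrier in electronic energy at B3LYP-D3(BJ)/def2-SVP in the gas phase is 8.1 kcal/mol higher than counted from the separated molecules. The depth of the complex is no sharp number here: in a double-zeta basis close partners borrow each other's basis functions, and that lowers both the complex and the transition state by a few kcal/mol against the separated molecules. From this minimum the climb comes out as a barrier of 18.6 kcal/mol in electronic energy above the complex of the two partners at ωB97M-V/def2-TZVP//B3LYP-D3(BJ)/def2-SVP in the gas phase. In free energy the same zero yields a barrier of 21.6 kcal/mol in free energy (harmonic, 1 M) above the complex of the two partners at ωB97M-V/def2-TZVP//B3LYP-D3(BJ)/def2-SVP in the gas phase.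

The step has a reaction energy of -43.4 kcal/mol in electronic energy between the minima at the two ends of the path at ωB97M-V/def2-TZVP//B3LYP-D3(BJ)/def2-SVP in the gas phase. The same minima show a reaction energy of -41.4 kcal/mol in electronic energy between the minima at the two ends of the path at B3LYP-D3(BJ)/def2-SVP in the gas phase. The overall balance stands at a reaction energy of -50.1 kcal/mol in electronic energy between the separate, relaxed molecules of the two sides at ωB97M-V/def2-TZVP//B3LYP-D3(BJ)/def2-SVP in the gas phase. The blind forecast of -46.0 kcal/mol for the reaction energy in electronic energy between the separate, relaxed molecules of the two sides at ωB97M-V/def2-TZVP//B3LYP-D3(BJ)/def2-SVP in the gas phase was 4.1 kcal/mol too high.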